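Look at the two molecules as drawn: `C[c:5]1o[c:8](C)[cH:4][cH:1]1.c1cc(C[CH:7]=[O:3])co1>>C[C@:5]12O[C@:8](C)([CH:4]=[CH:1]1)[O:3][C@H:7]2Cc1ccoc1`. In the methylated ring, which has four carbons and one oxygen, C5 and C8 each carry a methyl group and each sits next to the ring oxygen, while C1 and C4 each carry a hydrogen. In the other molecule, C7 is the aldehyde carbon: it holds one hydrogen, is double-bonded to O3 and carries a methylene group that leads on to a furan ring.

Which bonds must change? Compare the two sides and you see that C5-C7 forms and C8-O3 forms. C7-O3 drops to a single bond, C5-C1 and C4-C8 each drop to a single bond, and C1-C4 rises to a double bond. As drawn, from left to right, this step is a hetero-Diels-Alder reaction of a diene with a heterodienophile.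

Where does the geometry come from? The saddle point and the minima on both sides were optimised at B3LYP-D3(BJ)/def2-SVP, and every other level here is a single point on those geometries. At the saddle point the reacting atoms form a ring of six atoms, and the shape is exo. Two questions are open for you now. How high is the barrier, and how far does that number differ from level to level?

Unless something else is named, an energy here is an electronic energy at B3LYP-D3(BJ)/def2-SVP in the gas phase and a barrier is counted from the separated molecules. Take the shifts one level at a time. Going from B3LYP-D3(BJ)/def2-SVP to PBE0-D3(BJ)/def2-SVP//B3LYP-D3(BJ)/def2-SVP, in electronic energy in the gas phase, lowers the barrier, counted from the separated molecules, by 3.1 kcal/mol. And the next level? Going from B3LYP-D3(BJ)/def2-SVP to ωB97X-D/6-311+G(d,p)//B3LYP-D3(BJ)/def2-SVP, in electronic energy in the gas phase, raises the barrier, counted from the separated molecules, by 2.1 kcal/mol.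

What do the barriers themselves come to? With the saddle point and the minima on both sides kept as optimised at B3LYP-D3(BJ)/def2-SVP, the barrier in electronic energy above the separated molecules in the gas phase comes to 20.6 kcal/mol at B3LYP-D3(BJ)/def2-SVP, 17.5 kcal/mol at PBE0-D3(BJ)/def2-SVP and 22.7 kcal/mol at ωB97X-D/6-311+G(d,p).

What about the two ends of the step? The calculation gives a reaction energy of 3.7 kcal/mol in electronic energy between the separate, relaxed molecules of the two sides at B3LYP-D3(BJ)/def2-SVP in the gas phase. With the first single point you get a reaction energy of -3.3 kcal/mol in electronic energy between the separate, relaxed molecules of the two sides at PBE0-D3(BJ)/def2-SVP//B3LYP-D3(BJ)/def2-SVP in the gas phase. The second single point gives a reaction energy of 0.9 kcal/mol in electronic energy between the separate, relaxed molecules of the two sides at ωB97X-D/6-311+G(d,p)//B3LYP-D3(BJ)/def2-SVP in the gas phase.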